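Which bonds change in the step `COC(=O)[C:4]1=[C:9](C2OCCO2)[CH2:1][N:8]=[N:7][CH2:6]1>>COC(=O)[C:4]([C:9](C1OCCO1)=[CH2:1])=[CH2:6].[N:8]#[N:7]`, and what does the calculation give for its barrier?

Two bonds have to break, C1-N8 and C6-N7, and no bond has to be made between atoms that are unbonded in the reactant. The step drawn here, read from left to right, is a retro-Diels-Alder loss of dinitrogen from a 3,6-dihydropyridazine to a diene.

The reactant `COC(=O)[C:4]1=[C:9](C2OCCO2)[CH2:1][N:8]=[N:7][CH2:6]1` is a six-membered ring of four carbons and two nitrogens, running C1, N8, N7, C6, C4, C9 and back to C1. A double bond joins N7 to N8 in this ring, and a second double bond joins C4 to C9. C1 and C6 are methylene carbons, each bonded to one nitrogen of the ring. C4 carries a methyl ester group, attached through its carbonyl carbon. C9 carries a dioxolane ring, a five-membered ring of three carbons and two oxygens, attached through the carbon that stands between the two oxygens.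

With both bonds to carbon gone, N7-N8 rises to a triple bond, and the two nitrogens leave as `N#N`. C1-C9 rises to a double bond, C4-C6 rises to a double bond, and C9-C4 drops to a single bond. That gives the diene `[CH2:6]=[C:4]([C:9](=[CH2:1])C1OCCO1)C(=O)OC`, whose terminal carbons are C1 and C6.

A solvent model enters by single points alone, on the geometries optimised in the gas phase; a barrier is counted from the reactant at its lowest located minimum; one level serves throughout, B3LYP-D3(BJ)/def2-SVP, and the energies are electronic. This step's barrier is 8.7 kcal/mol in the gas phase and 9.7 kcal/mol in a conductor-like polarizable continuum model of toluene; that makes a shift of +1.0 kcal/mol. Among the steps counted for the class, 345 in all, the barrier shifts by a median of +1.0 kcal/mol, in eight of ten steps by +0.5 kcal/mol to +1.2 kcal/mol; this step is one of the counted; it lies within that span. When a further step of the class is taken up, add 1.0 kcal/mol to the value in the gas phase, and the result estimates that step's barrier in the conductor-like model of toluene, in most cases within 0.5 kcal/mol, the span's greatest distance from the median; the margin takes up the spread of the shift: how near a continuum model comes to a real solvent is another matter. Put to this step, the rule gives 8.7 kcal/mol plus 1.0 kcal/mol, or 9.7 kcal/mol: to the tenth the barrier computed in the conductor-like model of toluene; with nothing added the gap would be 1.0 kcal/mol.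

How often such an estimate holds was counted on some computed cases of the class; for further cases it may hold less often.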